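`C[Si](C)(C)C[CH2:3]/[CH:8]=[CH:9]\[CH:7]=[CH2:2]`

Two bonds to hydrogen carry this step: H3-C3 breaks and H3-C2 forms. The starting material is `C[Si](C)(C)C[CH2:3]/[CH:8]=[CH:9]\[CH:7]=[CH2:2]`, a conjugated diene with a methylene group, C3, at one end of the reacting part of the carbon chain and a terminal methylene, C2, at the other. H3 leaves C3 and arrives at C2, five carbons along. The double bonds have to move to make room for it. C3-C8 rises to a double bond, C8-C9 drops to a single bond, C9-C7 rises to a double bond, and C7-C2 drops to a single bond. The product is `C[Si](C)(C)C/[CH:3]=[CH:8]\[CH:9]=[CH:7]/[CH3:2]`, again a conjugated diene, now with a methyl group at the C2 end and with the carbon that bears the trimethylsilyl group attached directly to the diene at C3. Nothing is added and nothing leaves; the step is an isomerisation of one molecule.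

The saddle point and the minima on both sides were optimised at B3LYP-D3(BJ)/def2-SVP, and every other level named below is a single point on those structures. For a chemist who wants to use such a barrier, two things are open. How high is the climb? And how much does the number depend on the level that is quoted with it?

A word on bookkeeping comes ahead of the energies: barriers are counted from the reactant at its lowest located minimum; unless something else is named they are given in electronic energy, in the gas phase, at B3LYP-D3(BJ)/def2-SVP.

The shifts away from the geometry's own level come next, level by level. With the same functional and another basis set, in electronic energy in the gas phase, the change from B3LYP-D3(BJ)/def2-SVP to B3LYP-D3(BJ)/def2-TZVP//B3LYP-D3(BJ)/def2-SVP raises the barrier, counted from the reactant at its lowest located minimum, by 1.3 kcal/mol. For the next level in the series, in electronic energy in the gas phase, the change from B3LYP-D3(BJ)/def2-SVP to M06-2X/6-311+G(d,p)//B3LYP-D3(BJ)/def2-SVP raises the barrier, counted from the reactant at its lowest located minimum, by 2.6 kcal/mol. With its other basis set, in electronic energy in the gas phase, the change from B3LYP-D3(BJ)/def2-SVP to M06-2X/def2-TZVP//B3LYP-D3(BJ)/def2-SVP raises the barrier, counted from the reactant at its lowest located minimum, by 2.9 kcal/mol. Turning to a further level, in electronic energy in the gas phase, the change from B3LYP-D3(BJ)/def2-SVP to PBE0-D3(BJ)/def2-TZVP//B3LYP-D3(BJ)/def2-SVP lowers the barrier, counted from the reactant at its lowest located minimum, by 1.4 kcal/mol. For the remaining one, in electronic energy in the gas phase, the change from B3LYP-D3(BJ)/def2-SVP to ωB97X-D/def2-SVP//B3LYP-D3(BJ)/def2-SVP raises the barrier, counted from the reactant at its lowest located minimum, by 1.8 kcal/mol.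

Now the barriers themselves, in the same order of levels: the barrier in electronic energy above the reactant at its lowest located minimum in the gas phase, always with the saddle point and the minima on both sides as optimised at B3LYP-D3(BJ)/def2-SVP, comes to 36.4 kcal/mol at B3LYP-D3(BJ)/def2-SVP, 37.7 kcal/mol at B3LYP-D3(BJ)/def2-TZVP, 39.0 kcal/mol at M06-2X/6-311+G(d,p), 39.3 kcal/mol at M06-2X/def2-TZVP, 35.0 kcal/mol at PBE0-D3(BJ)/def2-TZVP and 38.3 kcal/mol at ωB97X-D/def2-SVP.

What does the isomerisation return once the former H3 sits on C2? The geometry's own level yields a reaction energy in electronic energy between the separate, relaxed molecules of the two sides at B3LYP-D3(BJ)/def2-SVP in the gas phase that comes to -4.5 kcal/mol. The single point that follows it has a reaction energy in electronic energy between the separate, relaxed molecules of the two sides at B3LYP-D3(BJ)/def2-TZVP//B3LYP-D3(BJ)/def2-SVP in the gas phase that comes to -4.5 kcal/mol. Next in line is a reaction energy in electronic energy between the separate, relaxed molecules of the two sides at M06-2X/6-311+G(d,p)//B3LYP-D3(BJ)/def2-SVP in the gas phase that comes to -4.1 kcal/mol. Its partner delivers a reaction energy in electronic energy between the separate, relaxed molecules of the two sides at M06-2X/def2-TZVP//B3LYP-D3(BJ)/def2-SVP in the gas phase that comes to -4.4 kcal/mol. Then comes a reaction energy in electronic energy between the separate, relaxed molecules of the two sides at PBE0-D3(BJ)/def2-TZVP//B3LYP-D3(BJ)/def2-SVP in the gas phase that comes to -4.9 kcal/mol. The series closes with a reaction energy in electronic energy between the separate, relaxed molecules of the two sides at ωB97X-D/def2-SVP//B3LYP-D3(BJ)/def2-SVP in the gas phase that comes to -4.1 kcal/mol.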